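Student: What does the phthalimide oxyl do to this substrate, and what does that cost?

Tutor: Begin with what is drawn: `[C@@H]12[C@](C)(O)[CH2:3][C@@]3([C@@H]2O)C[C@@H]2O[C@@]([C@@H]3CC1)(C)[C@H]1CC([C@H](OC)O[C@H]1O2)(C)C.C1(=O)c2c(C(=O)[N:2]1[O:4])cccc2>>[C@H]12O[C@H]3[C@H](CC([C@@H](O3)OC)(C)C)[C@@](O1)(C)[C@H]1[C@]3([C@H](O)[C@@H](CC1)[C@](O)([CH:3]3)C)C2.c1cccc2c1C(=O)[N:2]([OH:4])C2=O`. On the left, H3 sits on C3 of the substrate, and O4 of the phthalimide oxyl is bonded to N2 and carries no hydrogen. On the right, O4 bears the former H3 and C3 is a radical centre. So the H3-O4 bond forms and the C3-H3 bond breaks. C3 is a ring carbon lying between a quaternary carbon and a carbon that bears a methyl group and a hydroxyl group.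

In kind, the step is a hydrogen atom transfer to the phthalimide N-oxyl radical.

Before any calculation, follow someone who reasons from these structures alone. The forecaster had the structures, the changing bonds, the method and what was asked, and no number. The forecaster reasoned that nothing next to C3 could delocalise the new radical. The forecaster judged C3-H3 an unactivated secondary bond. It reasoned that this bond was stronger than the oxygen-hydrogen bond formed on O4. The step should therefore cost energy, and the barrier should lie above that cost. The groups around C3 might hinder the approach a little. Polar character at the saddle point should help somewhat. The attraction holding the two partners together should add to the barrier. For the geometry the forecaster expected a late, product-like transition state. C3-H3 should be stretched substantially from its normal length. H3-O4 should be longer than the final oxygen-hydrogen bond, but it should be shorter than the stretched carbon-hydrogen distance.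

Now let the calculation answer. Energies are gas-phase electronic energy, counted from the complex of both partners. The neural network potential OrbMol v2 yielded energies and geometries. The potential approximates ωB97M-V with def2-TZVPD. The electronic energies were corrected by a small network trained on like steps at the potential's target DFT level. Ask how high the step stands: the two partners face a 24.8 kcal/mol barrier. The blind forecast of 17.0 kcal/mol for the barrier ended up 7.8 kcal/mol too low. Next comes a 15.6 kcal/mol reaction energy between the minima at either end, where the products lie together as one complex. Only one starting conformer and arrangement of the partners was followed.

Now the geometry, beginning at the oxygen of the radical. The computation shows N2-O4 of length 1.25 Å at the reactant end of the path, N2-O4 measuring 1.33 Å at the transition state and N2-O4 measuring 1.36 Å in the path's last minimum. Then comes the bond that breaks, where the computed structures have C3-H3 measuring 1.09 Å at the start of the path and C3-H3 measuring 1.36 Å at the transition state. The guess of 1.33 Å for C3-H3 turned out 0.03 Å too short. On the receiving side, the optimised structures have H3-O4 at 0.98 Å at the product end of the path and H3-O4 measuring 1.18 Å at the saddle. The guess of 1.20 Å for H3-O4 came out 0.02 Å too long. The electronic energies hold no zero-point energy, and a hydrogen moves in this step.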